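`c1ccc[n:8]c1[C@@H:5]1c2c(C[CH2:2][N:6]1[C:3]([NH:1]c1cc(Cl)cc(c1)Cl)=[O:7])scc2`

On one side of the moving bond, the carbonyl carbon C3 carries O7 and N1, and N1 holds H1 and a dichlorophenyl ring. On the other side, N6 sits in a six-membered ring fused to a thiophene, with the methylene C2 on one flank and C5 on the other. C5 bears a pyridine ring whose nitrogen is N8.

`c1ccc[n:8]c1[C@@H:5]1c2c(C[CH2:2][N:6]1[C:3]([NH:1]c1cc(Cl)cc(c1)Cl)=[O:7])scc2`

The moving part is the C3-N6 bond, which carries the whole ring system around as one unit. No bond forms or breaks: this is a turn about the carbon-nitrogen bond in a urea.

The forecast began with N6 donating its lone pair into the carbonyl, which gave the C3-N6 bond partial double-bond character, and it judged that donation weaker than in an amide because N1 competed for the same carbonyl, though N1 was itself partly drawn toward the dichlorophenyl ring. At the start it placed C2 beside O7, which put C5 and its pyridine on the side of N1, and it saw H1 pointing that way too, within reach of N8 for an intramolecular hydrogen bond. That bond stabilised the start, the forecaster reasoned, and its weakening during the twist added to the cost, while the crowding of C5 against N1 gave a little of that gain back. At the saddle point it pictured N6 pyramidalised, with its lone pair lying roughly in the plane of the urea, conjugation lost, and N1 strengthening its donation in compensation. It therefore took the axis to stretch toward a nearly single bond between an amine nitrogen and a carbonyl carbon. Adding these together, it committed to a barrier somewhat above that of an unhindered urea.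

The neural network potential OrbMol v2 supplied the energies and coordinates. C2 and C5 trade places: C2 is on the side of O7 at the start, C5 at the end. Numbers mean gas-phase electronic energy, measured from the first minimum, except where stated. The turn costs a 3.5 kcal/mol barrier in electronic energy. The path was followed from one starting conformer. The same step carries a barrier of 3.6 kcal/mol in free energy at 298 K, low modes after Grimme. The end lies at 0.4 kcal/mol in electronic energy against the start, which counts as level. The free energy of the step at 298 K comes to -0.2 kcal/mol. The guess of 14.5 kcal/mol for the barrier in electronic energy proved 11.0 kcal/mol too high.

Now to the axis itself. C3-N6 stands at 1.43 Å in the transition structure, against 1.41 Å at the start and 1.38 Å at the end. For the axis at the transition state the forecast came to 1.45 Å, 0.02 Å too long.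

Look next at N6 and its two ring neighbours. At the saddle point the sum of the three bond angles at N6 comes to about 335°; it is 341° at the start and 356° at the end. The torsion O7-C3-N6-C2 is about 15° at the start, 73° at the transition state and about 150° at the end. The torsion O7-C3-N6-C5 runs from about -115° through -52° at the saddle to about -10°. At the saddle point both groups on N6 lean toward O7, one on each face of the carbonyl plane.

Then follow the other bonds on C3, and the pair H1 and N8. At the transition state C3-N1 is 1.36 Å; it is 1.37 Å at the start and 1.39 Å at the end. The distance H1···N8 is 2.2 Å at the start, 2.9 Å in the transition state and 4.1 Å at the end. The potential was trained to match ωB97M-V/def2-TZVPD. At the transition state C3-O7 is 1.21 Å; it is 1.21 Å at the start and 1.22 Å at the end. Only one of the two ways over the top was calculated.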